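`CC(C)/[CH:7]=[S+:1]/[O-:8].CC(C)C[C:2]#[CH:6]>>CC(C)C[C:2]1=[CH:6][C@@H:7](C(C)C)[S:1][O:8]1`

`CC(C)/[CH:7]=[S+:1]/[O-:8].CC(C)(C)[C:2]#[CH:6]>>CC(C)[C@H:7]1[S:1][O:8][C:2](C(C)(C)C)=[CH:6]1`

Read from left to right, both reactions drawn here are of one class: each is a 1,3-dipolar cycloaddition of a sulfine (a thiocarbonyl oxide) to an alkyne.

The single change between the two structures is the group on C2 of the alkyne: an isobutyl group in the isobutyl member, a tert-butyl group in the tert-butyl member. Everything else in the drawing is common to both. The sulfine carries an isopropyl group and one hydrogen on C7; C7 is double-bonded to S1, which bears a positive formal charge, and S1 is singly bonded to O8, which bears a negative one. The alkyne is terminal: C6 carries a hydrogen and is triply bonded to C2. In both members two bonds form, C7-C6 and O8-C2, and none breaks. C7-S1 drops to a single bond, and C6-C2 becomes a double bond. C2 is one of the atoms taking a new bond. The changed group sits directly on this reacting atom, joined through a methylene carbon in the isobutyl member and through a quaternary carbon in the tert-butyl member. Each product is a five-membered ring of S1, O8, C2, C6 and C7, with a double bond between C2 and C6; C2 bears the changed group and C7 the isopropyl group.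

Gaps of 1.0 kcal/mol or less are left uncalled; one set of geometries, from the gas phase, serves both media; the two barriers have one kind of zero: the separated molecules; electronic energy and the level B3LYP-D3(BJ)/def2-SVP hold for every barrier here. In the gas phase one finds a barrier of 10.2 kcal/mol for the isobutyl member and of 8.5 kcal/mol for the tert-butyl member, a gap of 1.7 kcal/mol with the tert-butyl member as the lower. For the isobutyl member the barrier in a conductor-like polarizable continuum model of toluene is 11.7 kcal/mol, for the tert-butyl member it is 10.3 kcal/mol; between the two lies a gap of 1.4 kcal/mol, the tert-butyl member being the lower. Set against the gas phase, the conductor-like model of toluene moves the isobutyl member's barrier by +1.5 kcal/mol and the tert-butyl member's by +1.8 kcal/mol; with its sign, as the tert-butyl member's barrier less the isobutyl member's, the gap reads -1.7 kcal/mol and then -1.4 kcal/mol: a move of 0.3 kcal/mol. Across 562 counted pairs of 457 reactions in this class, by size, the median move is 1.6 kcal/mol for a barrier and 0.2 kcal/mol for a gap, and eight gaps of ten move by 0.5 kcal/mol or less; counted over the 276 pairs whose gap is called in the gas phase: the same order in the conductor-like model of toluene in 243, the other order in none, too close to call in 33; the count holds this pair too. Turning to a further pair of the class, the gap in the gas phase stands for the gap in the conductor-like model of toluene, give or take 0.5 kcal/mol in eight cases of ten; a barrier by itself moves by 1.6 kcal/mol in the median, at least twice as far as a gap (0.2 kcal/mol); the 0.5 kcal/mol comes from the spread of the gaps' moves and holds nothing of the error of the continuum model. The gap of this pair moves by 0.3 kcal/mol, which lies within the 0.5 kcal/mol of eight in ten; and the order stands: the lower barrier is the tert-butyl member's in the gas phase and in the conductor-like model of toluene.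

How often such an estimate holds was counted on some computed cases of the class; for further cases it may hold less often.

The def2-SVP basis is too small for the bonds of oxidised sulfur. On the same geometries the more reliable ωB97M-V/def2-TZVP gives gas-phase barriers of 20.6 kcal/mol for the isobutyl member and 19.9 kcal/mol for the tert-butyl member. By those values the two barriers are too close to rank. In toluene, by the same solvent shifts as above, they become 22.1 kcal/mol for the isobutyl member and 21.7 kcal/mol for the tert-butyl member, so there the two barriers are too close to rank.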